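`CS[C:9](=[S:4])[O:6][C@H:7](CCC(=O)C(F)(F)F)[CH3:8]>>CS[C:9]([SH:4])=[O:6].O=C(CC[CH:7]=[CH2:8])C(F)(F)F`

`CCOC(=O)CC[C@H:7]([CH3:8])[O:6][C:9](SC)=[S:4]>>CCOC(=O)CC[CH:7]=[CH2:8].CS[C:9](=[O:6])[SH:4]`

The two reactions drawn here belong to one class: read from left to right, each is a Chugaev elimination.

The reacting core is the same in both reactions. A secondary carbon, C7, bears a methyl carbon, C8, and is linked through the oxygen O6 to the thiocarbonyl carbon C9, which holds the sulfur S4 by a double bond and also carries a methylsulfanyl group. Each reactant is thus a methyl xanthate of a secondary alcohol, and H8 is one of the hydrogens of the methyl carbon C8. One bond forms and two break, alike in both reactions: H8-S4 forms, H8-C8 breaks and C7-O6 breaks. As drawn, C8-C7 rises to a double bond, O6-C9 rises to a double bond, and C9-S4 drops to a single bond. H8, S4, C9, O6, C7 and C8 make up a ring of six atoms at the transition state.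

C7 also carries a chain of two methylene carbons ending in a carbonyl carbon, and here lies the one change. In the trifluoroacetyl member that carbonyl carbon bears a trifluoromethyl group, giving a ketone; in the ethoxycarbonyl member it bears an ethoxy group, giving an ethyl ester. This group stands on no atom that gains or loses a bond and on no neighbour of one: two methylene carbons separate it from C7.

Each reaction gives two products. One is common to both: the compound in which C9 carries O6 as a carbonyl oxygen, the thiol sulfur S4 with the former H8, and the methylsulfanyl group. The other is a terminal alkene, its double bond joining C7 and C8, whose chain keeps the ketone in the trifluoroacetyl member and the ethyl ester in the ethoxycarbonyl member.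

One set of geometries, from B3LYP-D3(BJ)/def2-SVP, serves both levels; every barrier below is an electronic energy in the gas phase; the zero of both barriers is the reactant at its lowest located minimum; no lower barrier is named where the two lie within 1.0 kcal/mol.

At B3LYP/def2-SVP one finds a barrier of 36.4 kcal/mol for the trifluoroacetyl member and of 34.7 kcal/mol for the ethoxycarbonyl member, a gap of 1.7 kcal/mol with the ethoxycarbonyl member as the lower.

The barriers at B3LYP-D3(BJ)/def2-SVP are 34.5 kcal/mol for the trifluoroacetyl member and 34.4 kcal/mol for the ethoxycarbonyl member; the gap, 0.1 kcal/mol, is too close to call.

With the change of level the trifluoroacetyl member's barrier moves by -1.9 kcal/mol and the ethoxycarbonyl member's by -0.3 kcal/mol: the gap (the ethoxycarbonyl member's barrier less the trifluoroacetyl member's) goes from -1.7 kcal/mol to -0.1 kcal/mol and so moves by 1.6 kcal/mol.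

Across 124 counted pairs of 141 reactions in this class, by size, the median move is 0.8 kcal/mol for a barrier and 1.1 kcal/mol for a gap, and eight gaps of ten move by 2.4 kcal/mol or less; of the 84 pairs with a called gap at B3LYP/def2-SVP the order is the same at B3LYP-D3(BJ)/def2-SVP for 59, the other way round for 1 and too close to call for 24; this pair is among those counted.

Should a further pair of this class come up, take the gap at B3LYP/def2-SVP as the estimate of the gap at B3LYP-D3(BJ)/def2-SVP, usually to within 2.4 kcal/mol; a single barrier moves no further here than a gap: 0.8 kcal/mol in the median against 1.1 kcal/mol; what is counted is what the change of level does to a pair's gap, not the error of either level.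

This pair's gap moves by 1.6 kcal/mol, within the allowance of 2.4 kcal/mol; the order of the two is called at B3LYP/def2-SVP and too close to call at B3LYP-D3(BJ)/def2-SVP.

How often such an estimate holds was counted on some computed cases of the class; for further cases it may hold less often.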